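`[CoH:4]<-1(<-[C-]#[O+])(<-[CH:2](Cn2cc(N3C(O[C@@H](COC)C3)=O)cc2)=[CH2:3]1)(<-[P:5](C)(C)c1ccccc1)<-[C-:6]#[O+]`

I start at the metal. H4 and the side-on alkene C2-C3 sit directly on Co4. Here is the step I have to judge: `[CoH:4]<-1(<-[C-]#[O+])(<-[CH:2](Cn2cc(N3C(O[C@@H](COC)C3)=O)cc2)=[CH2:3]1)(<-[P:5](C)(C)c1ccccc1)<-[C-:6]#[O+]>>[Co:4](<-[P:5](C)(C)c1ccccc1)(<-[C-]#[O+])([C@@H:2](Cn1cc(N2C[C@H](COC)OC2=O)cc1)[CH3:3])<-[C-:6]#[O+]`. At the start Co4 carries dimethylphenylphosphine and two carbon monoxide ligands. At the start P5 stands beside H4 on Co4. As drawn, the step is an insertion of an alkene into a cobalt-hydrogen bond that gives the branched alkyl. C3-H4 forms while Co4-H4 and Co4-C3 turn into an agostic contact. The alkene starts turned across the bond from Co4 to H4 and must line up on the way. Behind the energies and coordinates stands a neural network potential named OrbMol v2; OrbMol v2 aims to copy ωB97M-V/def2-TZVPD; a small network trained at this level on similar steps corrected both geometries and energies. Now I follow the arm away from the metal. C2 carries a methylene link to the pyrrole nitrogen, and the pyrrole carries an oxazolidinone ring with a methoxymethyl group.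

The forecaster was given the drawing, the kind of step, the method and a note on the starting form, but no number. The forecaster read the start as a saturated cobalt hydride and took the turn of the alkene as a real cost, as the alkene gave up some back-donation already contested by the carbonyls. The donating phosphine was thought to enrich the hydride and partly offset this, while its bulk added a little strain. Hydride transfer itself looked easy on cobalt, as the spherical hydrogen can hold on to metal and carbon at once, and the forecaster settled on a modest barrier with the turn included. Placing cobalt on the substituted C2 gave a secondary alkyl, with some steric cost from the pyrrole arm and the loss of the alkene's donation. The new carbon-hydrogen bond and a side contact from the new methyl group or the arm were expected to repay much of that, leaving the step mildly uphill. The saddle was pictured as somewhat product-like, tight and agostic, with H4 still near the metal and its new bond to carbon still long.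

How far up does the path go? The scale is gas-phase electronic energy, from the first minimum. The path passes through a saddle point 16.7 kcal/mol above the start. One initial conformer lies behind the barrier. For the barrier the guess stood at 13.0 kcal/mol, 3.7 kcal/mol too low. I also read off a return barrier of 13.5 kcal/mol. Counted from the start, the final form is 3.2 kcal/mol higher. The guess for end minus start, 5.0 kcal/mol, turned out 1.8 kcal/mol too high.

Now the lengths. I take the new bond first. C3-H4 is 1.64 Å at the top of the barrier and 1.16 Å in the final form. The guess for C3-H4 in the transition structure, 1.60 Å, proved 0.04 Å too short. Then the hydrogen on the metal. Co4-H4 goes from 1.47 Å through 1.48 Å at the top of the barrier to 1.76 Å. For Co4-H4 at the saddle the guess was 1.54 Å, 0.06 Å too long. Then the alkene carbons. Co4-C3 is 2.04 Å in the starting form, 2.07 Å at the top of the barrier and 2.21 Å in the final form. At the top of the barrier Co4-C2 is 2.04 Å, in the final form 1.96 Å. C2-C3 passes from 1.40 Å in the starting form to 1.42 Å at the top of the barrier and to 1.50 Å in the final form. I check the angles at the transition state too. The angle C2-Co4-H4 is 85° at the top of the barrier, and the angle Co4-H4-C3 is 83° at the top of the barrier. One carbonyl remains to read. Co4-C6 is 1.80 Å in the starting form, 1.78 Å at the top of the barrier and 1.76 Å in the final form. I look again at the end of the step. At the end H4 and C3 are held by Co4 in an agostic contact, which the drawing does not show. Last, I note the limits. All three points were computed with paired spins, as a singlet. The electronic energies hold no zero-point energy, and a hydrogen moves in this step. Forms with the ligands rearranged were not computed. The calculation did not choose which carbon ends on cobalt; the drawing set it.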